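`C=[CH:3][N:6]=O.C[NH:2]N`

Begin with the ring of four atoms in which the bonds change: H2, C3, N6 and N2, in the reaction `C=[CH:3][N:6]=O.C[NH:2]N>>C[N:2](N)[N:6]=O.C=[CH2:3]`. What do you have on the left? One molecule, `C=[CH:3][N:6]=O`, holds a double bond between two carbons; C3 is one of those carbons, and it carries N6, which has a double bond to oxygen. The other molecule, `C[NH:2]N`, has N2 in the middle, and N2 carries a methyl group, an amino group and H2. And on the right? `C[N:2](N)[N:6]=O` has N2 joined to N6, and `C=[CH2:3]` has the former H2 on C3.

Count the changes with me. H2-C3 forms and N2-N6 forms; N2-H2 breaks and C3-N6 breaks. That makes two bonds formed and two bonds broken. Trace the ring yourself: H2 to C3, C3 to N6, N6 to N2, and N2 back to H2.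

Three questions are open, then. Where on the path does the transition state lie? How high does it stand, and what do the four bonds look like there? And do the bonds change together or one after the other?

You need two conventions for the walk. The level is B3LYP-D3(BJ)/def2-SVP in the gas phase and the energies are given in electronic energy, unless something else is named; a barrier is counted from the complex of the two partners. By bond order is meant the Wiberg bond order in the IAO basis.

Now follow the path from the reactant end. For the opening point, read the ring all the way round: the two new bonds and the two old ones. 1% into the stretch of the path in which the bonds change, the electronic energy at B3LYP-D3(BJ)/def2-SVP in the gas phase stands at 6.1 kcal/mol above the complex of the two partners; H2-C3 is 2.58 Å long (bond order 0.00), N2-N6 is 2.20 Å long (0.20), N2-H2 is 1.03 Å long (0.91), C3-N6 is 1.45 Å long (1.05).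

Next comes the top of the climb. Where does it lie? The transition state lies at 50% of the stretch of the path in which the bonds change, and judged by how far the bond changes have come, the transition state is central. How high is it? The calculation gives a 49.5 kcal/mol barrier in electronic energy above the complex of the two partners at B3LYP-D3(BJ)/def2-SVP in the gas phase. Beside that figure stands a 63.1 kcal/mol barrier in electronic energy above the complex of the two partners at ωB97M-V/def2-TZVP//B3LYP-D3(BJ)/def2-SVP in the gas phase.

And the ring at that place? Go round the same four bonds again. 50% into the stretch of the path in which the bonds change, the electronic energy at B3LYP-D3(BJ)/def2-SVP in the gas phase stands at 49.5 kcal/mol above the complex of the two partners; H2-C3 is 1.40 Å long (bond order 0.39), N2-N6 is 1.95 Å long (0.54), N2-H2 is 1.26 Å long (0.46), C3-N6 is 2.11 Å long (0.38).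

Now the question of order, which you can take bond by bond. What does H2 do between N2 and C3? Along the path N2-H2 and H2-C3 change together. Here N2-H2 is half changed at 50% of the stretch of the path in which the bonds change, and H2-C3 is half changed at 51% of that stretch. What of the two bonds at N6? C3-N6 is half changed at 45% of that stretch, and N2-N6 is half changed at 72% of that stretch. How do the four compare at the saddle point? At the transition state, C3-N6 is further along than N2-H2, and at the transition state, H2-C3 is less advanced than C3-N6. At the transition state, N2-N6 is less advanced than C3-N6, and at the transition state, N2-N6 and H2-C3 are about equally far along. How many stages does all this take? The path has a single stage.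

Now go on past the transition state, and read the ring once more, bond by bond. 76% into the stretch of the path in which the bonds change, the electronic energy at B3LYP-D3(BJ)/def2-SVP in the gas phase stands at 22.0 kcal/mol above the complex of the two partners; H2-C3 is 1.08 Å long (bond order 0.88), N2-N6 is 1.82 Å long (0.69), N2-H2 is 1.85 Å long (0.06), C3-N6 is 2.46 Å long (0.06). At 76% of that stretch the path is not yet at its end: the energy there lies 36.2 kcal/mol above the minimum at the product end of the path. The step has a reaction energy of -14.2 kcal/mol in electronic energy between the minima at the two ends of the path at B3LYP-D3(BJ)/def2-SVP in the gas phase.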